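`CC(C)/[CH:9]=[S+:2]/[O-:6].FC(F)(F)[CH:1]=[CH2:7]>>CC(C)[C@@H:9]1[S:2][O:6][C@@H:1](C(F)(F)F)[CH2:7]1`

`CC(C)/[CH:9]=[S+:2]/[O-:6].O=C[CH:1]=[CH2:7]>>CC(C)[C@H:9]1[S:2][O:6][C@H:1](C=O)[CH2:7]1`

Taken from left to right as drawn, the one reaction is a 1,3-dipolar cycloaddition of a sulfine (a thiocarbonyl oxide) to an alkene and so is the other.

The trifluoromethyl member and the formyl member have one left-hand molecule in common, the sulfine. In it, C9 carries an isopropyl group and a hydrogen and is double-bonded to the positively charged S2, which in turn is singly bonded to the negatively charged O6. Beside the sulfine stands, in each member, an alkene with the double bond C7-C1, and C7 is its methylene end. The right-hand side of each reaction holds one neutral molecule, a ring of five atoms running C9, S2, O6, C1, C7 and back to C9. That side has two bonds that the left-hand side lacks: C9-C7, between the sulfine carbon and the methylene end, and O6-C1, between the sulfine oxygen and the other alkene carbon. C9-S2 drops to a single bond, C7-C1 drops to a single bond, and the two formal charges are gone. The one group that is changed stands on C1: in the trifluoromethyl member a carbon bearing three fluorines, in the formyl member a carbon bearing a hydrogen and a doubly bonded oxygen. It therefore sits directly on an atom whose bonds change, on the left-hand side on an alkene carbon, on the right-hand side on the ring carbon bonded to O6.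

The four reaction energies are computed at B3LYP-D3(BJ)/def2-SVP for the gas phase; lower means further towards the negative; at 1.0 kcal/mol or less apart, two reaction energies are too close to call; the structures of reactants and products were optimised once, at B3LYP-D3(BJ)/def2-SVP, and their harmonic frequencies come from that level too; both reaction energies are defined alike: the difference between the separate, relaxed molecules of the two sides, with the left-hand side subtracted; in the free energies the temperature is 298.15 K and each molecule is an ideal gas at 1 atm; where two molecules become one, the free motion of two is traded for vibration in one, and the entropy so lost puts the reaction energy in free energy above the electronic one.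

In electronic energy the reaction energy of the trifluoromethyl member is -46.2 kcal/mol and that of the formyl member -43.5 kcal/mol: the trifluoromethyl member is lower in reaction energy by 2.7 kcal/mol.

The reaction energies in free energy are -27.9 kcal/mol (the trifluoromethyl member) and -25.5 kcal/mol (the formyl member): the trifluoromethyl member is lower in reaction energy by 2.4 kcal/mol.

Subtracting the trifluoromethyl member's reaction energy from the formyl member's gives the energy of a formal exchange: the formyl member's reaction forwards, the trifluoromethyl member's backwards.

Between electronic energy and free energy the shifts in reaction energy are +18.3 kcal/mol for the trifluoromethyl member, +18.0 kcal/mol for the formyl member; the difference was +2.7 kcal/mol and becomes +2.4 kcal/mol: a change of 0.3 kcal/mol.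

The count for this class covers 480 pairs built from 376 reactions: by size, reaction energies shift by 18.6 kcal/mol in the median and differences change by 0.5 kcal/mol; eight in ten differences change by no more than 1.0 kcal/mol; 374 pairs can be ranked in electronic energy, and in free energy the ranking is unchanged in 337, reversed in none and lost, as too close, in 37; this pair is part of that count.

In the case of one more pair from this class, carry the difference in electronic energy over unchanged; eight times out of ten the difference in free energy lies within 1.0 kcal/mol of that; of the 374 ranked pairs the ranking survives in 337; one reaction energy alone shifts by 18.6 kcal/mol in the median, at least double the 0.5 kcal/mol of a difference; what is measured is the change of the kind of energy, not the error of the harmonic treatment.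

This pair: a change of 0.3 kcal/mol in the difference, within the 1.0 kcal/mol that covers eight pairs in ten; the ranking is the same both times: the trifluoromethyl member lies lower in electronic energy and in free energy.

How often such an estimate holds was counted on some computed cases of the class; for further cases it may hold less often.

Oxidised sulfur needs a larger basis than def2-SVP. On the same geometries the more reliable ωB97M-V/def2-TZVP gives electronic reaction energies of -36.3 kcal/mol for the trifluoromethyl member and -34.8 kcal/mol for the formyl member.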